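`COC(OC)[S@@:1](=[O:2])[S:4][CH3:9]>>COC(OC)[S:1][OH:2].[S:4]=[CH2:9]`

`Brc1ccc([S@:1]([S:4][CH3:9])=[O:2])cc1>>[CH2:9]=[S:4].Brc1ccc([S:1][OH:2])cc1`

The two reactions shown share their class: either one, taken from left to right as drawn, is a syn elimination of a thiosulfinate over five centres, giving a thiocarbonyl compound and a sulfenic acid.

In the dimethoxymethyl member and the 4-bromophenyl member alike, the five atoms whose bonds change are S1, O2, S4, C9 and H9. The left-hand side of each reaction is one molecule, a thiosulfinate: S1 is double-bonded to O2 and single-bonded to S4, and S4 carries a methyl group whose carbon is C9, with H9 among its hydrogens. The right-hand side is two molecules: the thiocarbonyl compound of S4 and C9, and a sulfenic acid in which S1 is bonded to O2 and O2 to the former H9. The right-hand side has the new bond H9-O2, which forms. H9-C9 and S4-S1 are gone. As drawn, C9-S4 rises to a double bond and S1-O2 drops to a single bond. The one group that is changed is the group on S1. In the dimethoxymethyl member it is a carbon bearing two methoxy groups and a hydrogen; in the 4-bromophenyl member it is a benzene ring with bromine para to the ring carbon on S1. On both sides this group sits directly on S1, an atom whose bonds change. On the right-hand side it stands in the sulfenic acid, and the thiocarbonyl compound holds no part of it.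

The four numbers rest on the structures optimised at B3LYP-D3(BJ)/def2-SVP, on which the harmonic frequencies are computed at the same level; the four reaction energies are computed at B3LYP-D3(BJ)/def2-SVP for the gas phase; reaction energies are ranked with their signs, the more negative being the lower, and not ranked at 1.0 kcal/mol or less apart; for both members the reaction energy is taken between the separate, relaxed molecules of the two sides, right-hand side less left-hand side; in the free energies the temperature is 298.15 K and each molecule is an ideal gas at 1 atm; two product molecules have more free motion than the one reactant had, and only the free energy counts that gain of entropy.

The dimethoxymethyl member has a reaction energy of 19.6 kcal/mol in electronic energy, the 4-bromophenyl member one of 20.7 kcal/mol; the two differ by 1.1 kcal/mol, with the dimethoxymethyl member the lower.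

In free energy, 6.4 kcal/mol is computed as the reaction energy of the dimethoxymethyl member, 7.0 kcal/mol as that of the 4-bromophenyl member; with a difference of 0.6 kcal/mol no lower member is named.

On paper, the 4-bromophenyl member's reaction forwards and the dimethoxymethyl member's backwards add up to an exchange, whose energy is the 4-bromophenyl member's reaction energy less the dimethoxymethyl member's.

Between electronic energy and free energy the shifts in reaction energy are -13.2 kcal/mol for the dimethoxymethyl member, -13.7 kcal/mol for the 4-bromophenyl member; the difference between the two changes by 0.5 kcal/mol, from +1.1 kcal/mol to +0.6 kcal/mol.

From 64 reactions of this class 82 pairs were formed and counted: 0.3 kcal/mol is the median size of a difference's change, 13.8 kcal/mol that of a reaction energy's shift; in eight pairs out of ten the change is 0.7 kcal/mol or less; ranking is possible in electronic energy for 65 pairs: in free energy the ranking comes out the same in 63, opposite in none, too close to call in 2; this pair was itself counted for the class.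

Looking ahead to the next pair of this class, no correction is applied: the difference in electronic energy is taken over in free energy, and eight times out of ten that misses by 0.7 kcal/mol or less; the ranking is kept in 63 of 65 ranked pairs; single reaction energies are shifted at least twice as much, 13.8 kcal/mol against 0.3 kcal/mol in the median; agreement between the two settings is counted; the accuracy of the harmonic treatment is a separate matter.

This pair: a change of 0.5 kcal/mol in the difference, within the 0.7 kcal/mol that covers eight pairs in ten; in electronic energy the lower reaction energy belongs to the dimethoxymethyl member; in free energy the call is too close.

How often such an estimate holds was counted on some computed cases of the class; for further cases it may hold less often.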